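What is the barrier of the step `C(C[NH2+:1][C@@]([C@@H](N1Cc2sc(cc2S1(=O)=O)C#Cc1ncccc1)CC)([O-:3])OCC(F)(F)F)C.[nH:10]1[c:9](cccc1)=[O:6]>>c1(C#Cc2cc3c(s2)CN(S3(=O)=O)[C@H]([C@]([OH:3])(OCC(F)(F)F)[NH:1]CCC)CC)ccccn1.[n:10]1[c:9]([OH:6])cccc1`, and where do H1 and H10 stand at its transition state?

On seeing the structures, the forecaster thought that the pyridone should serve as a shuttle with two ends, handing H10 to O3 and taking up H1 at O6. In kind, the step is a proton relay via 2-pyridone that turns a zwitterionic tetrahedral adduct into the neutral form. As drawn, N1 carries a positive charge and O3 a negative one, and both sit on the same tetrahedral carbon. In the pyridone, H10 stands on N10, and O6 is double-bonded to C9, the neighbour of N10. Two bonds form, O3-H10 and H1-O6, and two break, N1-H1 and N10-H10.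

The forecaster reasoned that the separated charges of the substrate should be poorly stabilised. It reasoned too that removing that separation should release a great deal of energy, and that this release should keep the barrier down. The forecaster argued that loss of zero-point energy in the moving protons should bring the barrier down further. For the geometry, the forecaster judged O3 to be the most demanding site. H10 should therefore run ahead of H1. The forecaster pictured H10 as strongly pulled in the minimum, with its bond to N10 stretched. The forecaster assumed oxygen-hydrogen bonds to be the shorter kind, so H10 at the saddle point should sit near the midpoint between N10 and O3, slightly closer to O3.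

A neural network potential named OrbMol v2 provided both energies and geometries. The zero is the reactant-side minimum, in gas-phase free energy (Grimme's treatment of low modes, 298 K, 1 atm); at the start of the path the molecules lie together as one complex. For the balance of the whole step, the computation gives a -0.2 kcal/mol reaction energy, from the first minimum to the last, with the products still together as one complex. At this level and from this zero, the step releases less energy than the forecaster expected. The climb to the saddle point comes out as a 4.8 kcal/mol barrier. The blind guess of 2.5 kcal/mol for the barrier came out 2.3 kcal/mol too low. The barrier is counted from a single conformer and arrangement of the partners, and a lower one may exist.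

Now the proton H1. The reactant shows N1-H1 at 1.04 Å at the path's reactant end, and the saddle point shows N1-H1 of length 1.14 Å at the saddle point. The product has H1-O6 of length 0.99 Å at the product end, and the saddle point has H1-O6 at 1.43 Å at the transition state. Bond orders are Wiberg's, taken from GFN2-xTB. The optimised saddle point carries an N1-H1 bond order of 0.64 at the saddle point and an H1-O6 bond order of 0.24. On the pyridone, the carbon-oxygen bond stands at an O6-C9 bond order of 1.38.

Now the proton H10. The computed saddle point has an N10-H10 bond order of 0.29. In the reactant the optimised structure has an N10-H10 distance of 1.04 Å at the path's reactant end, and the saddle point has an N10-H10 length of 1.43 Å in the transition structure. The guess of 1.28 Å for N10-H10 ended up 0.15 Å too short. Set beside the other breaking bond, N10-H10 at the transition state, 1.43 Å, is longer than N1-H1, 1.14 Å. On the receiving atom, the saddle point shows an O3-H10 bond order of 0.57 at the saddle point. The product has O3-H10 at 0.99 Å in the path's last minimum, and the saddle point has O3-H10 at 1.11 Å in the transition structure. The guess of 1.22 Å for O3-H10 turned out 0.11 Å too long. The potential mimics ωB97M-V/def2-TZVPD. One shift fitted to DFT on like steps lowered the energy of the saddle point by three tenths of a kcal/mol.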